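I start from the drawing the forecaster saw: `C(=C\c1cc(c(O)cc1)O)/c1nc2c(n(c1=O)CC(=O)O)[n:4]cc(Cl)c2.c1(ccc(cc1)[CH2:3][Br:9])F>>c1(c(O)cc(cc1)/C=C/c1c(n(c2[n+:4](cc(Cl)cc2n1)[CH2:3]c1ccc(F)cc1)CC(=O)O)=O)O.[Br-:9]`. The forecaster thought the lone pair on N4 would attack C3 from behind the carbon-bromine bond. Now I read the drawing for myself. The molecule on the left is the substrate. The molecule on the right is the fluorobenzyl bromide. N4 is a ring nitrogen of the substrate. C3 is the methylene carbon that bears Br9. In the reactants N4 has no bond to C3. In the products N4 carries a positive charge and Br9 is a bromide anion. N4-C3 forms. C3-Br9 breaks. The drawing shows a halide displacement at carbon by the ring nitrogen of a pyridine-type ring.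

Next comes the forecaster's reasoning on the height of the step. The forecaster reasoned that two neutral molecules becoming a cation and an anion would be strongly disfavoured. It expected the benzylic position to help, because the ring should delocalise charge at C3. It judged N4 a poor nucleophile in an electron-deficient fused ring. It expected contact between the large substrate and the benzyl ring to lower the value. The forecaster concluded that these effects would balance at one figure for the barrier.

Then come the two lengths. It expected C3-Br9 to be stretched well beyond its normal length, because bromide should have to leave in large part. It expected N4-C3 to be somewhat longer than a finished bond, because the nucleophile should be weak.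

Now I turn to the calculation. The origin of the energies and geometries is a neural network potential, OrbMol v2. Barriers count from the separated molecules, as gas-phase electronic energy, except where stated. How high is this step? The calculation puts it at a 36.5 kcal/mol barrier. The blind forecast of 24.0 kcal/mol for the barrier lies 12.5 kcal/mol under the calculated value. The path began from one initial conformer.

I need one convention for bonds and charges. Bond orders (Wiberg) and charges are from GFN2-xTB. Where does the charge go? The substrate has given up charge at the transition state, and the fluorobenzyl bromide has taken up charge at the saddle point. Now the two changing bonds. I read N4-C3 with a bond order of 0.40 at the transition state beside C3-Br9 with a bond order of 0.39.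

Next I take N4-C3, the new bond. In the product I see an N4-C3 distance of 1.50 Å at the path's product end. The optimised saddle point has N4-C3 measuring 1.93 Å at the saddle. The forecast of 2.02 Å for N4-C3 is 0.09 Å longer than the calculated value.

Then I take C3-Br9, the bond that breaks. In the reactant I read a C3-Br9 distance of 1.96 Å at the reactant end. The saddle point shows C3-Br9 at 2.64 Å at the transition state. The guess of 2.50 Å for C3-Br9 is 0.14 Å shorter than the calculated value. The potential was fitted to ωB97M-V with def2-TZVPD.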